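In the reaction as drawn, `[CH:8]#[N+:5][CH2-:2].FC(F)[C:6]#[CH:9]>>FC(F)[C:6]1=[CH:9][CH:8]=[N:5][CH2:2]1`, a difluoromethyl group sits on C6 of the alkyne and a hydrogen on its other end, C9. As drawn, from left to right, this step is a 1,3-dipolar cycloaddition of a nitrile ylide to an alkyne. The nitrile ylide `[CH:8]#[N+:5][CH2-:2]` is a chain of three heavy atoms: C8 carries one hydrogen and a triple bond to N5, N5 carries the formal positive charge, and C2, a methylene end, carries the formal negative charge. The alkyne `[CH:9]#[C:6]C(F)F` holds its triple bond between C6 and C9. The product `FC(F)[C:6]1=[CH:9][CH:8]=[N:5][CH2:2]1` is a single neutral molecule, a five-membered ring with one nitrogen. Two bonds are new on the product side: C8-C9 links the two carbons that carry one hydrogen each, and C2-C6 links the methylene end of the ylide to the carbon bearing the difluoromethyl group. No pair of atoms loses its bond outright. C6-C9 is a double bond in the product, and the bond from C8 to N5 is a double bond there as well. The formal charges on N5 and C2 are absent from the product. Everything here is at B3LYP-D3(BJ)/def2-SVP in the gas phase, the geometries and harmonic frequencies too; a reaction energy here is the product side's energy less the reactant side's, taken between the separate, relaxed molecules of the two sides; in this class two molecules become one. The correction of this step is +6.4 kcal/mol: its reaction energy is -98.0 kcal/mol in electronic energy and -91.6 kcal/mol with zero-point energy. The correction is a change in zero-point energy, the energy that every vibration keeps even at absolute zero: one molecule made from two has more vibrations than the two had together. For the 22,029 computed steps of whatever class in which two molecules become one, the largest with 28 non-hydrogen atoms, around a median of +4.5 kcal/mol, four in five of the corrections lie from +3.4 kcal/mol to +5.6 kcal/mol; a step of an unknown class can go by this: add 4.5 kcal/mol to its electronic reaction energy, give or take 1.1 kcal/mol. That margin comes from the classes counted, most of them cycloadditions, and holds less often outside them. Set apart as this class, 296 counted steps show a median correction of +5.7 kcal/mol, with +5.4 kcal/mol to +6.4 kcal/mol for four in five; this step lies at the upper end of that range. For a further step of the class: add 5.7 kcal/mol to its electronic reaction energy to obtain the one with zero-point energy; margin 0.7 kcal/mol, that range's farthest reach from its median; what the margin covers is the correction's spread, not the error of a reaction energy. Worked on this step, the rule by the count of molecules gives -93.5 kcal/mol; computed: -91.6 kcal/mol; 1.9 kcal/mol apart, outside the count's margin of 1.1 kcal/mol. With the class known, -98.0 kcal/mol plus 5.7 kcal/mol comes to -92.3 kcal/mol, which leaves 0.7 kcal/mol to the computed -91.6 kcal/mol, inside the class's margin of 0.7 kcal/mol; the nearer estimate is the class's.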